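Look first at the reactant, `O=[c:6]1[o:4][n:9][c:1](-[c:7]2ccccc2C(F)F)[o:2]1`. The ring is five-membered. C6 carries a doubly bonded oxygen outside the ring and sits between O2 and O4. O4 is bonded to N9, and N9 is bonded to C1. C1 closes the ring through O2 and also carries a benzene ring through C7. What sits beside C7 on that benzene ring? A difluoromethyl group, on the neighbouring ring carbon.

Now take the whole reaction as drawn: `O=[c:6]1[o:4][n:9][c:1](-[c:7]2ccccc2C(F)F)[o:2]1>>O=[C:6]=[O:4].FC(F)c1cccc[c:7]1[N:9]=[C:1]=[O:2]`. The step drawn here, read from left to right, is a loss of carbon dioxide from a dioxazolone to an isocyanate (the Lossen type). What changes between the two sides of the arrow? C7-N9 forms. C7-C1 breaks, N9-O4 breaks and C6-O2 breaks. C1-O2 rises to a double bond, and O4-C6 rises to a double bond.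

What should that cost? From the structures one would expect the weak nitrogen-oxygen bond to act as the trigger. The forecaster reasoned that the aryl group would feed electrons to nitrogen as that bond stretched. The difluoromethyl group should withdraw electrons from C7 and should raise the barrier. The forecaster reasoned that the step would trade a ring holding that weak bond for two very stable products, and it expected the whole step to run downhill.

Time to fix the terms. The level is ωB97M-V/def2-TZVP//B3LYP-D3(BJ)/def2-SVP in the gas phase and the energies are given in electronic energy, unless something else is named; a barrier is counted from the reactant at its lowest located minimum.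

So how high is the climb? The calculation arrives at a barrier in electronic energy above the reactant at its lowest located minimum at ωB97M-V/def2-TZVP//B3LYP-D3(BJ)/def2-SVP in the gas phase that comes to 43.0 kcal/mol. The blind forecast of 30.0 kcal/mol for the barrier in electronic energy above the reactant at its lowest located minimum at ωB97M-V/def2-TZVP//B3LYP-D3(BJ)/def2-SVP in the gas phase lies 13.0 kcal/mol under the calculated value.

From where else can you count? The path has a minimum at its reactant end, and you can start there too. From that starting point the calculation reports a barrier in electronic energy above the minimum at the reactant end of the path at ωB97M-V/def2-TZVP//B3LYP-D3(BJ)/def2-SVP in the gas phase that comes to 43.0 kcal/mol.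

Now hold the geometries still and change the method. On the geometries optimised at B3LYP-D3(BJ)/def2-SVP, the saddle point's and those of the minima on both sides, the barrier in electronic energy above the reactant at its lowest located minimum in the gas phase comes to 40.1 kcal/mol at B3LYP-D3(BJ)/def2-SVP, 39.0 kcal/mol at B3LYP-D3(BJ)/6-31G(d), 36.1 kcal/mol at B3LYP-D3(BJ)/def2-TZVP, 47.2 kcal/mol at ωB97X-D/def2-SVP and 43.0 kcal/mol at ωB97M-V/def2-TZVP. What does each change do, step by step, against the level of the geometries? Keep the functional and swap the basis, and you see one shift: in electronic energy in the gas phase, the change from B3LYP-D3(BJ)/def2-SVP to B3LYP-D3(BJ)/6-31G(d)//B3LYP-D3(BJ)/def2-SVP lowers the barrier, counted from the reactant at its lowest located minimum, by 1.1 kcal/mol. A second swap of basis gives another: in electronic energy in the gas phase, the change from B3LYP-D3(BJ)/def2-SVP to B3LYP-D3(BJ)/def2-TZVP//B3LYP-D3(BJ)/def2-SVP lowers the barrier, counted from the reactant at its lowest located minimum, by 4.0 kcal/mol. Then change the functional: in electronic energy in the gas phase, the change from B3LYP-D3(BJ)/def2-SVP to ωB97X-D/def2-SVP//B3LYP-D3(BJ)/def2-SVP raises the barrier, counted from the reactant at its lowest located minimum, by 7.0 kcal/mol.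

Continuum solvent comes last, with two models for each of two solvents. With the first solvent, going from the gas phase to a conductor-like polarizable continuum model of acetonitrile at B3LYP-D3(BJ)/def2-SVP, in electronic energy, moves the barrier, counted from the reactant at its lowest located minimum, by 0.2 kcal/mol, which counts as about the same, and going from the gas phase to the SMD (solvation model based on density) continuum model of acetonitrile at B3LYP-D3(BJ)/def2-SVP, in electronic energy, moves the barrier, counted from the reactant at its lowest located minimum, by 0.2 kcal/mol, which counts as about the same. With the second, going from the gas phase to a conductor-like polarizable continuum model of toluene at B3LYP-D3(BJ)/def2-SVP, in electronic energy, moves the barrier, counted from the reactant at its lowest located minimum, by 0.1 kcal/mol, which counts as about the same, and going from the gas phase to the SMD (solvation model based on density) continuum model of toluene at B3LYP-D3(BJ)/def2-SVP, in electronic energy, moves the barrier, counted from the reactant at its lowest located minimum, by 0.0 kcal/mol, which counts as about the same.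

Where does the step lead? The step has a reaction energy in electronic energy between the minima at the two ends of the path at ωB97M-V/def2-TZVP//B3LYP-D3(BJ)/def2-SVP in the gas phase that comes to -44.1 kcal/mol. It also has a reaction energy in electronic energy between the minima at the two ends of the path at B3LYP-D3(BJ)/def2-SVP in the gas phase that comes to -49.6 kcal/mol. The calculation adds a reaction energy in electronic energy between the separate, relaxed molecules of the two sides at ωB97M-V/def2-TZVP//B3LYP-D3(BJ)/def2-SVP in the gas phase that comes to -40.2 kcal/mol. The blind forecast of -55.0 kcal/mol for the reaction energy in electronic energy between the separate, relaxed molecules of the two sides at ωB97M-V/def2-TZVP//B3LYP-D3(BJ)/def2-SVP in the gas phase lies 14.8 kcal/mol under the calculated value.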